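Bonds made and broken, by atom label, are read from the reaction as drawn: `Fc1ccccc1[C:5]([CH:9]=[C:6]=[O:8])=[O:7].C[C:3]#[CH:10]>>C[c:3]1[c:6](=[O:8])[cH:9][c:5](-c2ccccc2F)[o:7][cH:10]1`. The step drawn here, read from left to right, is a [4+2] cycloaddition of an alpha-oxoketene with an alkyne to a 4H-pyran-4-one. Two bonds are new on the product side, O7-C10 and C6-C3, and neither molecule loses an atom or a group. On the left stands the alpha-oxoketene `[O:8]=[C:6]=[CH:9][C:5](=[O:7])c1ccccc1F`. Its ketene carbon C6 is doubly bonded to O8 and to C9. C9 bears one hydrogen and is joined by a single bond to C5, a ketone carbon that is doubly bonded to O7 and carries an ortho-fluorophenyl group. Beside it stands propyne, `[CH:10]#[C:3]C`, whose triple bond joins C3, the carbon with the methyl group, to the terminal carbon C10, which bears one hydrogen. On the right stands `C[c:3]1[cH:10][o:7][c:5](-c2ccccc2F)[cH:9][c:6]1=[O:8]`, a single molecule with a six-membered ring that holds one oxygen. Its ring runs from O7 through C5, C9, C6, C3 and C10 and closes at O7. The new bond O7-C10 joins the ketone oxygen of one partner to the terminal carbon of the other, and the new bond C6-C3 joins the ketene carbon to the methyl-bearing carbon. C5-O7 drops to a single bond, and C9-C6 drops to a single bond. C5-C9 rises to a double bond. C10-C3, a triple bond on the left, is a double bond on the right. In the product the methyl group stands on the ring carbon next to the carbonyl carbon C6, and the hydrogen of C10 stands on the ring carbon next to O7. The energies are electronic, in the gas phase; each reaction energy is taken between the separate, relaxed molecules of the two sides; one set of geometries, optimised at B3LYP-D3(BJ)/def2-SVP, serves both levels. At B3LYP/def2-SVP this step's reaction energy is -55.5 kcal/mol; at B3LYP-D3(BJ)/def2-SVP it is -61.6 kcal/mol; the shift is -6.1 kcal/mol. Among the 277 steps counted for this class, the median shift is -6.0 kcal/mol and eight of ten fall between -7.2 kcal/mol and -4.8 kcal/mol; this step is among those counted and lies inside that span. For a further step in this class, its reaction energy at B3LYP/def2-SVP less 6.0 kcal/mol stands for the one at B3LYP-D3(BJ)/def2-SVP, with a margin of 1.2 kcal/mol, that span's farthest reach from its median; such a margin covers the move from one level to the other and says nothing of the error left at the second. Applied to this step, the rule turns -55.5 kcal/mol into -61.5 kcal/mol (less 6.0 kcal/mol); at B3LYP-D3(BJ)/def2-SVP the calculation gives -61.6 kcal/mol; the two values lie 0.1 kcal/mol apart, inside the margin.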